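`CC(C)(C)[S@@:4](=[O:6])[S:5][CH2:1]C1CC1>>CC(C)(C)[S:4][OH:6].C1CC1[CH:1]=[S:5]`

`CC(C)(C)[S@:4](=[O:6])[S:5][CH2:1]c1cc(F)cc(F)c1>>CC(C)(C)[S:4][OH:6].Fc1cc(F)cc([CH:1]=[S:5])c1`

The two reactions drawn here belong to one class: read from left to right, each is a syn elimination of a thiosulfinate over five centres, giving a thiocarbonyl compound and a sulfenic acid.

The single change between the two structures is the group on C1: the cyclopropyl member has a cyclopropyl group there, a ring of three carbon atoms, and the 3,5-difluorophenyl member has a benzene ring carrying two fluorine atoms, each meta to the ring carbon bonded to C1. The rest of the two reactants is identical. In each, C1 is a methylene carbon that carries H1 and is bonded to S5. S5 is bonded to S4, and S4 carries O6 as a doubly bonded oxygen, along with a tert-butyl group. The same bonds change in both members. A new bond H1-O6 forms, H1-C1 breaks, and S5-S4 breaks. The C1-S5 bond rises to a double bond, and the S4-O6 bond drops to a single bond. At the transition state, C1, H1, O6, S4 and S5 form a ring of five atoms. The varied group stands directly on a reacting atom, C1, joined to it by a bond drawn alike on both sides. Each reaction gives two products. One is the sulfenic acid, identical for both members, in which S4 holds the tert-butyl group and O6, and O6 carries the former H1. The other is the thiocarbonyl compound, in which C1 holds one hydrogen and the varied group beside S5.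

A barrier means, for both members, the height above the reactant at its lowest located minimum; every barrier below is computed at B3LYP-D3(BJ)/def2-SVP in the gas phase; at 1.0 kcal/mol or less a gap counts as too close to call; both kinds of energy are computed on one set of geometries, optimised at B3LYP-D3(BJ)/def2-SVP, with the harmonic frequencies from there; the zero-point-corrected energy is the electronic energy plus the zero-point energy of the harmonic vibrations.

The cyclopropyl member comes to a barrier of 18.6 kcal/mol in electronic energy, the 3,5-difluorophenyl member to one of 14.5 kcal/mol: the 3,5-difluorophenyl member has the lower barrier, by 4.1 kcal/mol.

In the zero-point-corrected energy one finds a barrier of 14.9 kcal/mol for the cyclopropyl member and of 11.0 kcal/mol for the 3,5-difluorophenyl member: the 3,5-difluorophenyl member has the lower barrier, by 3.9 kcal/mol.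

The barriers move by -3.7 kcal/mol for the cyclopropyl member and by -3.5 kcal/mol for the 3,5-difluorophenyl member between electronic energy and the zero-point-corrected energy: the gap (the 3,5-difluorophenyl member's barrier less the cyclopropyl member's) goes from -4.1 kcal/mol to -3.9 kcal/mol and so moves by 0.2 kcal/mol.

Among 79 counted pairs that 61 reactions of the class form, the same change of the kind of energy moves a barrier by 3.5 kcal/mol in the median and a pair's gap by 0.1 kcal/mol, sizes without sign; eight of ten gaps move by 0.2 kcal/mol or less; where the gap is called in electronic energy, in 40 pairs, the order holds in the zero-point-corrected energy in 38, turns in none and is too close to call in 2; the count takes in this pair too.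

With a further pair of the class in view, the gap in the zero-point-corrected energy is usually found within 0.2 kcal/mol of the gap in electronic energy; a single barrier is another matter: its median move, 3.5 kcal/mol, is at least twice the gap's, 0.1 kcal/mol; none of these numbers says how accurate the harmonic treatment is.

With 0.2 kcal/mol, the move of this pair's gap lies within the allowance of 0.2 kcal/mol; the order of the two holds, with the 3,5-difluorophenyl member the lower in electronic energy as in the zero-point-corrected energy.

How often such an estimate holds was counted on some computed cases of the class; for further cases it may hold less often.

Oxidised sulfur needs a larger basis than def2-SVP. Outside that comparison, on the same geometries, the more reliable ωB97M-V/def2-TZVP gives electronic barriers of 28.4 kcal/mol for the cyclopropyl member and 23.9 kcal/mol for the 3,5-difluorophenyl member.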